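Which molecules stand on the two sides of the step `C/[C:8]([CH3:6])=[CH:3]/[CH:5]=[N:7]/c1ccccc1F>>C[C:8](=[CH2:6])/[CH:3]=[CH:5]\[NH:7]c1ccccc1F`, and which bonds are new and which are gone?

On the left, N7 is the nitrogen of an imine and carries an ortho-fluorophenyl group, and the hydrogen H6 sits on C6, a methyl group that stands on C8 beside another methyl group. As drawn, from left to right, this step is a [1,5] sigmatropic shift of hydrogen from a methyl group, cis to the imine carbon and facing the lone pair of nitrogen, to the nitrogen of a 1-azadiene, giving a dienamine.

The molecule on the left is `CC(C)=C/C=N/c1ccccc1F`. Its atoms C6, C8, C3, C5 and N7 form one unbranched chain, with C6 at one end and N7 at the other. The molecule on the right is the dienamine `[CH2:6]=[C:8](C)/[CH:3]=[CH:5]\[NH:7]c1ccccc1F`. Each side holds one molecule, neither carries a formal charge, and no atom joins or leaves. In the class name, C6 is position one and N7 is position five. H6-N7 forms and H6-C6 breaks. Along the chain, C6-C8 rises to a double bond, C3-C5 rises to a double bond, C8-C3 drops to a single bond and C5-N7 drops to a single bond. The methyl group at C6 has become a methylene end, and N7 now carries the former H6 as an amine nitrogen. Across the new double bond C3-C5, the structure on the right is drawn with C8 and N7 cis to each other.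

The level is B3LYP-D3(BJ)/def2-SVP in the gas phase, for geometries and harmonic frequencies too; both reaction energies are taken between the reactant and the product, each at its lowest located minimum, the reactant side's energy being taken off the product side's; in this class one molecule becomes another. The correction of this step is +1.2 kcal/mol: its reaction energy is 1.3 kcal/mol in electronic energy and 2.5 kcal/mol with zero-point energy. The correction is a change in zero-point energy, the energy that every vibration keeps even at absolute zero: no molecule is gained or lost here, so the correction reflects stiffer or softer vibrations, not more or fewer of them. Leaving the class aside and counting all 14,077 computed steps in which one molecule becomes another, none larger than 26 non-hydrogen atoms, the median correction is 0.0 kcal/mol, four in five from -0.9 kcal/mol to +1.8 kcal/mol; without a class to go by, the estimate is the electronic reaction energy itself, give or take 1.8 kcal/mol. Counting this class alone, 71 steps give a median correction of +0.9 kcal/mol, four in five between +0.8 kcal/mol and +1.2 kcal/mol; this step lies at the upper end of that range. With the class known, add 0.9 kcal/mol to a further step's electronic reaction energy to get the one with zero-point energy, with a margin of 0.3 kcal/mol (how far that range reaches from its median); such a margin covers the correction alone and says nothing of how accurate either reaction energy is. Here the rule by the count of molecules leaves 1.3 kcal/mol as it stands, and the calculation gives 2.5 kcal/mol: a gap of 1.2 kcal/mol, inside that rule's margin of 1.8 kcal/mol. Worked with the class's median, 1.3 kcal/mol plus 0.9 kcal/mol comes to 2.2 kcal/mol, 0.3 kcal/mol from the computed 2.5 kcal/mol, inside the class's margin of 0.3 kcal/mol; of the two the class's rule lands nearer.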